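What happens at the reacting atoms of this ring, and how high is the barrier of the step?

Take the reaction as drawn, with labels on the reacting atoms: `COc1cccc([C:1]2=[CH:10][C:4](=[O:8])[C:9](=[O:7])[O:3]2)c1>>COc1cccc([C:1]([CH:10]=[C:4]=[O:8])=[O:3])c1.[C-:9]#[O+:7]`. The step drawn here, read from left to right, is a loss of carbon monoxide from a furan-2,3-dione to an alpha-oxoketene.

Start with what stands on those atoms and next to them. The reactant has a five-membered ring of four carbons and one oxygen, running C1, C10, C4, C9, O3 and back to C1. C1 carries the aryl group, a benzene ring with a methoxy group meta to the point of attachment. C1 is also joined to C10 by the one carbon-carbon double bond of the ring. C10 carries a single hydrogen and nothing else. C4 is a ketone carbon, doubly bonded to O8. Its neighbour C9 is a second carbonyl carbon, doubly bonded to O7, so the ring holds two carbonyl groups on adjacent carbons. O3 links C9 to C1, which makes C9, O7 and O3 a cyclic ester group.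

Two bonds break, and both of them end at C9: O3-C9 and C9-C4. Carbon C9 leaves with O7 as carbon monoxide, and C9-O7 rises to a triple bond. No new bond forms between atoms that were apart in the reactant. The other changes lie along the chain that remains. O3-C1 rises to a double bond, which makes C1 a ketone carbon that still carries the aryl group. C10-C1 drops to a single bond, and C4-C10 rises to a double bond. C4 now has double bonds on two sides, to C10 and to O8, and this is the ketene end of an open chain. The five-membered ring is gone, and the benzene ring and its methoxy group stand as drawn.

Both barriers count from the reactant at its lowest located minimum, at B3LYP-D3(BJ)/def2-SVP, with geometries and harmonic frequencies of that level, as an ideal gas at 298.15 K and 1 atm; in this class one molecule passes through the saddle point. Added here are the changes in zero-point energy and thermal enthalpy and the entropy term, which is minus the temperature times the change in entropy. The barrier goes from 28.5 kcal/mol in electronic energy to 24.2 kcal/mol in free energy: by -4.3 kcal/mol. The entropy term alone comes to -2.3 kcal/mol: a single molecule keeps its translation and nearly all its rotation on the way to the saddle point. In the 313 reactions counted for this class the median correction is -4.0 kcal/mol, four in five from -4.5 kcal/mol to -3.2 kcal/mol; here it lies inside that range. Among these reactions a correction of -4.0 kcal/mol brought the electronic barrier to the one in free energy, within a margin of 0.8 kcal/mol, in at least four cases in five. 28.5 kcal/mol less 4.0 kcal/mol leaves 24.5 kcal/mol; computed: 24.2 kcal/mol; the gap, 0.3 kcal/mol, lies inside the margin.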